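Bonds to make and break, as drawn in `CC1(C)N=C[O:4][CH2:6]1>>CC1(C)N=C[O+:4]=[C-:6]1.[H][H]`: H6a-H6b forms, C6-H6a breaks, C6-H6b breaks, and C6-O4 rises to a double bond. The class of this step gathers steps that start from one molecule, drawn from two public data sets and recomputed at one level, in each of which, as here, a hydrogen-hydrogen bond forms, two carbon-hydrogen bonds break and a carbon-oxygen single bond becomes a double bond. The sorting looks at the changing bonds and at which of them share an atom, at nothing beyond in the molecule; the members hold up to 8 non-hydrogen atoms. Reactant: one neutral molecule, a five-membered ring of three carbons, one nitrogen and one oxygen. C6 is the ring's methylene carbon, and H6b and H6a are its two hydrogens, both on that one atom. Besides O4, C6 has one other heavy neighbour: the ring carbon bearing two methyl groups, which is in turn bonded to the ring nitrogen. O4 is a ring oxygen with two single bonds, one to C6 and one to the remaining ring carbon. That carbon bears one hydrogen and has a double bond to the nitrogen. H6b and H6a end up as a separate neutral molecule, dihydrogen, the second product. The other product is new at two atoms: C6 now bears no hydrogen and a formal negative charge, O4 bears a formal positive charge, and the double bond joins the pair. At the saddle point C6, H6b and H6a form a ring of three atoms, and O4 lies outside it. Both barriers count from the minimum at the reactant end of the path, at B3LYP-D3(BJ)/def2-SVP, with geometries and harmonic frequencies of that level, as an ideal gas at 298.15 K and 1 atm; in this class one molecule passes through the saddle point. To reach a free energy of activation the electronic barrier is corrected for zero-point energy, for thermal enthalpy and, through minus the temperature times its change, for entropy. In free energy the barrier of this step reads 84.9 kcal/mol, in electronic energy 90.8 kcal/mol: they differ by the correction, -5.9 kcal/mol. Among 64 steps of this class the correction runs from -7.2 kcal/mol to -6.1 kcal/mol in four cases of five, with -6.5 kcal/mol as its median; the step told here lies over that range. For a further step of the class: its electronic barrier less 6.5 kcal/mol, margin 0.7 kcal/mol: enough in at least four of five counted steps. Applied here the rule yields 84.3 kcal/mol, the calculation 84.9 kcal/mol; that leaves 0.6 kcal/mol, which is inside the margin; the margin is the greater distance from the median to an end of the range, so a step past the end nearer the median may still fall inside it.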